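The ring of atoms in which the bonds change is best read from the reaction as drawn: `F[C@H:4]([CH:7]=[CH2:8])[C@@H:1](c1ccccc1)[CH:6]=[CH2:5]>>F/[CH:4]=[CH:7]/[CH2:8][CH2:5]/[CH:6]=[CH:1]/c1ccccc1`. At the saddle point, C1, C4, C7, C8, C5 and C6 form a ring of six atoms, arranged as a boat. In the reactant, C4 carries the fluorine and the vinyl group made up of C7 and C8, while C1 carries the phenyl group and the vinyl group made up of C6 and C5. The bond C4-C1 joins these two substituted carbons. In the product, a chain of six carbons runs from C4, which bears the fluorine, to C1, which bears the phenyl group. Reading the two structures side by side, C4-C1 breaks and C8-C5 forms. C7-C4 rises to a double bond, and so does C1-C6. C8-C7 drops to a single bond, and so does C6-C5. The step drawn here, read from left to right, is a Cope rearrangement.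

Two questions remain open for this case. How high is the barrier of this one saddle point, and how far does the number differ from one level of theory to another? The same question applies to the reaction energy. The saddle point and the minima on both sides were optimised at B3LYP-D3(BJ)/def2-SVP, and every other level enters as a single point on those optimised structures. The level is B3LYP-D3(BJ)/def2-SVP in the gas phase, the energies are given in electronic energy and a barrier is counted from the reactant at its lowest located minimum, unless something else is named.

At the level of the optimisation, the step has a barrier of 35.0 kcal/mol at B3LYP-D3(BJ)/def2-SVP in the gas phase, in electronic energy, above the reactant at its lowest located minimum. Between its two ends, the calculation places a -5.1 kcal/mol reaction energy at B3LYP-D3(BJ)/def2-SVP in the gas phase, in electronic energy, between the reactant and the product, each at its lowest located minimum.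

For the step, the first set of single points yields a barrier of 45.3 kcal/mol at ωB97M-V/def2-TZVP//B3LYP-D3(BJ)/def2-SVP in the gas phase, in electronic energy, above the reactant at its lowest located minimum. For its two ends, the same set yields a -2.9 kcal/mol reaction energy at ωB97M-V/def2-TZVP//B3LYP-D3(BJ)/def2-SVP in the gas phase, in electronic energy, between the reactant and the product, each at its lowest located minimum. Set against the level of the optimisation, from B3LYP-D3(BJ)/def2-SVP to ωB97M-V/def2-TZVP//B3LYP-D3(BJ)/def2-SVP the barrier, counted from the reactant at its lowest located minimum, rises by 10.3 kcal/mol; both barriers are in electronic energy in the gas phase.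

A second set of single points gives the step a barrier of 44.4 kcal/mol at ωB97X-D/def2-SVP//B3LYP-D3(BJ)/def2-SVP in the gas phase, in electronic energy, above the reactant at its lowest located minimum. Its two ends are separated by a -4.8 kcal/mol reaction energy at ωB97X-D/def2-SVP//B3LYP-D3(BJ)/def2-SVP in the gas phase, in electronic energy, between the reactant and the product, each at its lowest located minimum. Set against the level of the optimisation once again, from B3LYP-D3(BJ)/def2-SVP to ωB97X-D/def2-SVP//B3LYP-D3(BJ)/def2-SVP the barrier, counted from the reactant at its lowest located minimum, rises by 9.4 kcal/mol; both barriers are in electronic energy in the gas phase.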